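In `C/[CH:2]=[CH:8]/[CH:9]=[CH:1]\[C:7](OC(F)(F)F)=[C:4]=O>>C[C@@H:2]1[CH:8]=[CH:9][CH:1]=[C:7](OC(F)(F)F)[C:4]1=O`, the bond to be made is C4-C2, and no bond has to be broken. The step drawn here, read from left to right, is a six-electron ring closure of a dienylketene to a cyclohexa-2,4-dienone. The reactant is an open chain of six carbons, C2, C8, C9, C1, C7 and C4, with a methyl group on C2 at one end and the ketene unit at the other, where C4 is double-bonded to both C7 and oxygen. C7 carries the trifluoromethoxy group, and C2 and C4 are the two reacting ends. The double bond between C9 and C1 is drawn with C8 and C7 on the same side, and the one between C2 and C8 is drawn with the methyl group and C9 on opposite sides. Along the chain, C4-C7, C1-C9 and C8-C2 each drop to a single bond, and C7-C1 and C9-C8 each rise to a double bond. The product is a six-membered carbocycle closed by the new C4-C2 bond, in which C4 is a ketone carbon and C2 is a stereocentre bearing hydrogen and the methyl group. Gas phase, electronic energies, barriers from the reactant at its lowest located minimum; the geometries come from B3LYP-D3(BJ)/def2-SVP. This step's barrier is 4.3 kcal/mol at B3LYP-D3(BJ)/def2-SVP and 6.7 kcal/mol at ωB97M-V/def2-TZVP: it moves by +2.4 kcal/mol. Over 115 steps of the class, computed alike, that change has a median of +2.8 kcal/mol; its middle eight tenths run from +2.0 kcal/mol to +3.5 kcal/mol: this step lies inside that span. The barrier at B3LYP-D3(BJ)/def2-SVP with the class's median added came within 0.8 kcal/mol of the barrier at ωB97M-V/def2-TZVP in eight of ten or more of these steps: allow for as much on a next step of the class. Left as it stands, this step's 4.3 kcal/mol at B3LYP-D3(BJ)/def2-SVP lies 2.4 kcal/mol from its barrier at ωB97M-V/def2-TZVP; once the median is added the distance is 0.4 kcal/mol (the sum: 7.1 kcal/mol): within the allowance. This step is itself among the 115 steps counted.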